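Start with the groups on the reacting atoms in `C/[CH:2]=[N+:4](/C)[O-:7].C/[CH:1]=[N:3]/C>>C[C@H:2]1[N:4](C)[O:7][N:3](C)[C@@H:1]1C`. The step drawn here, read from left to right, is a 1,3-dipolar cycloaddition of a nitrone to an imine. This way round is one of two ways in which these two partners could add; calculation alone does not settle which way such partners take in an experiment.

What sits where in the nitrone, `C/[CH:2]=[N+:4](/C)[O-:7]`? C2 carries a methyl group and one hydrogen, and N4 carries a methyl group; N4 bears the formal positive charge and O7 the formal negative charge. And in the imine, `C/[CH:1]=[N:3]/C`? You find a methyl group and one hydrogen on C1, a methyl group on N3, and no formal charge.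

Which bonds are new on the right? Two bonds form, C2-C1 and O7-N3. C2-N4 drops to a single bond, and C1-N3 drops to a single bond. No atom leaves either molecule. What do you have at the end? One molecule, `C[C@H:2]1[N:4](C)[O:7][N:3](C)[C@@H:1]1C`, a ring of five atoms running C2, N4, O7, N3, C1, with no formal charge on N4 or O7. C1 and C2 are stereocentres in this ring, each drawn with a defined configuration.

In this class two molecules become one; for both reaction energies the reactant side's energy is taken off the product side's: a difference between the separate, relaxed molecules of the two sides; everything here is at B3LYP-D3(BJ)/def2-SVP in the gas phase, the geometries and harmonic frequencies too; each species counts as an ideal gas at 1 atm, 298.15 K. This step's reaction energy: 5.3 kcal/mol in electronic energy, 23.0 kcal/mol in free energy; the correction is +17.7 kcal/mol. By itself the entropy term is +15.0 kcal/mol: of two molecules' translation and rotation only one molecule's is left in the product; the rest of the correction, +2.7 kcal/mol, is zero-point energy and thermal enthalpy. Leaving the class aside and counting all 22,021 computed steps in which two molecules become one, none larger than 28 non-hydrogen atoms, +18.1 kcal/mol is the median correction, and from +16.1 kcal/mol to +19.7 kcal/mol lie four in five; where no class is known, add 18.1 kcal/mol to the electronic reaction energy and keep a margin of 2.0 kcal/mol. That count is mostly of cycloadditions, though, and a whole class of any kind can lie outside its margin, often at about 15 kcal/mol. The 73 steps counted for this class have their median correction at +17.6 kcal/mol, and four in five of the corrections lie between +17.0 kcal/mol and +18.6 kcal/mol; this step lies inside that range. On a further step of the class the estimate of the reaction energy in free energy is its electronic reaction energy plus 17.6 kcal/mol, give or take 1.0 kcal/mol (how far that range reaches from its median); the two margins come from how far the corrections scatter; the error of the level itself is in neither. On this step, by the count of molecules alone, 5.3 kcal/mol plus 18.1 kcal/mol gives 23.4 kcal/mol, 0.4 kcal/mol from the computed 23.0 kcal/mol: inside the count's margin of 2.0 kcal/mol. With the class's median instead, 5.3 kcal/mol plus 17.6 kcal/mol makes 22.9 kcal/mol, 0.1 kcal/mol away from the computed 23.0 kcal/mol, inside the class's margin of 1.0 kcal/mol; the nearer estimate is the class's.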